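`O=C1[C@H](C(=O)NN1c1ccc(Br)cc1)CC(c1c(O)ccc(OC[CH:7]=[CH2:6])[c:4]1)=O`

How high a barrier stands between the aryl radical at C4 and the terminal alkene carbon C6? Let us put the step on the board: `O=C1[C@H](C(=O)NN1c1ccc(Br)cc1)CC(c1c(O)ccc(OC[CH:7]=[CH2:6])[c:4]1)=O>>c1(ccc(N2NC([C@H](CC(c3[c:4]4c(ccc3O)OC[CH:7][CH2:6]4)=O)C2=O)=O)cc1)Br`. The reaction is a six-membered ring closure by an aryl radical on an allyl group.

We read the structures together. In the reactant, C4 is a ring carbon bearing the unpaired electron. One neighbour of C4 carries the ketone carbonyl, whose chain runs through a methylene group to a five-membered ring with two nitrogens, two carbonyl groups and a bromophenyl group. The other neighbour carries the ether oxygen, and from that oxygen a methylene group links to C7, which is double-bonded to C6. One bond forms: C6-C4. None is drawn breaking. C6-C7 drops to a single bond. In the product, C6 is a methylene group bonded to C4, and the unpaired electron sits on C7.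

How close do C6 and C4 stand at the saddle point, and how far has C6-C7 stretched there? The calculation shows a C6-C4 length of 2.32 Å at the saddle, with C6-C7 measuring 1.35 Å at the saddle. For comparison we set beside these C6-C7 measuring 1.32 Å at the path's reactant end. The other side of the step shows C6-C4 of length 1.51 Å at the product end of the path, with C6-C7 at 1.48 Å at the product end.

We turn to energies now, and the scale is gas-phase electronic energy, from the path's first minimum. The source of both energies and geometries is OrbMol v2 (a neural network potential). How high is the climb? The step carries a 5.1 kcal/mol barrier. And where does the step finish? The two sides are separated by a reaction energy of -38.4 kcal/mol, from the first minimum to the last. The path began from one starting conformer. The potential was fitted to ωB97M-V/def2-TZVPD.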